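`O=C(C(F)(F)F)/[C:8](=[CH:6]\COC[CH:5]=[CH2:1])[CH:3]=[CH2:2]`

Look at the board with us. C8 carries a trifluoroacetyl group and stands between C6 and C3, and C3 ends in the methylene carbon C2. C6 is tied through a methylene, an ether oxygen and a second methylene to C5, and C5 ends in the methylene carbon C1. We write the whole step out: `O=C(C(F)(F)F)/[C:8](=[CH:6]\COC[CH:5]=[CH2:1])[CH:3]=[CH2:2]>>O=C(C(F)(F)F)[C:8]1=[CH:3][CH2:2][CH2:1][C@H:5]2COC[C@@H:6]21`. As drawn, from left to right, this step is an intramolecular Diels-Alder reaction.

Two bonds form, C6-C5 and C2-C1. C8-C3 rises to a double bond, while C6-C8, C3-C2 and C5-C1 each drop to a single bond. The drawn product has a six-membered carbon ring fused to a five-membered ring that holds the oxygen. The saddle point we are discussing has a trans ring fusion.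

Now we ask how high the barrier of this step is. And when we say "the barrier", which kind of energy do we mean, and where does the count begin? What follows is electronic energy at ωB97M-V/def2-TZVP on geometries from B3LYP-D3(BJ)/def2-SVP in the gas phase, with each barrier counted from the reactant at its lowest located minimum, wherever nothing else is named. Our starting value on the board is a 24.4 kcal/mol barrier above the reactant at its lowest located minimum, in electronic energy at ωB97M-V/def2-TZVP//B3LYP-D3(BJ)/def2-SVP in the gas phase. Next to it we write a 25.2 kcal/mol barrier above the reactant at its lowest located minimum, in electronic energy with zero-point energy at ωB97M-V/def2-TZVP//B3LYP-D3(BJ)/def2-SVP in the gas phase.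

The enthalpy of activation is the enthalpy difference between the saddle point and the reactant. For this saddle point, the calculation gives a 24.0 kcal/mol barrier above the reactant at its lowest located minimum, in enthalpy at ωB97M-V/def2-TZVP//B3LYP-D3(BJ)/def2-SVP in the gas phase.

Free energy comes next, and with all modes treated as harmonic we have a 27.1 kcal/mol barrier above the reactant at its lowest located minimum, in free energy (harmonic, 1 atm) at ωB97M-V/def2-TZVP//B3LYP-D3(BJ)/def2-SVP in the gas phase. Now we turn to the low modes, and the entry becomes a 26.6 kcal/mol barrier above the reactant at its lowest located minimum, in free energy (low modes after Grimme, 1 atm) at ωB97M-V/def2-TZVP//B3LYP-D3(BJ)/def2-SVP in the gas phase. The standard state is the remaining choice on the board. Here we write a 27.1 kcal/mol barrier above the reactant at its lowest located minimum, in free energy (harmonic, 1 M) at ωB97M-V/def2-TZVP//B3LYP-D3(BJ)/def2-SVP in the gas phase, and beside it a 26.6 kcal/mol barrier above the reactant at its lowest located minimum, in free energy (low modes after Grimme, 1 M) at ωB97M-V/def2-TZVP//B3LYP-D3(BJ)/def2-SVP in the gas phase.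

What about the starting point of the count? Every barrier so far begins at the reactant at its lowest located minimum. The minimum at the reactant end of the path is a starting point of its own, and from there we have a 19.8 kcal/mol barrier above the minimum at the reactant end of the path, in electronic energy at ωB97M-V/def2-TZVP//B3LYP-D3(BJ)/def2-SVP in the gas phase.

Where does the step lead? The path ends with a -45.2 kcal/mol reaction energy between the minima at the two ends of the path, in electronic energy at ωB97M-V/def2-TZVP//B3LYP-D3(BJ)/def2-SVP in the gas phase. The board also carries a -42.7 kcal/mol reaction energy between the minima at the two ends of the path, in electronic energy at B3LYP-D3(BJ)/def2-SVP in the gas phase.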